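Student: Which of the new bonds in this step runs ahead?

Tutor: Start from the drawing: `FC(F)(F)[C:7]#[N+:8][O-:1].C[C:6](c1ccc(OC(F)(F)F)cc1)=[S:9]>>C[C@:6]1(c2ccc(OC(F)(F)F)cc2)[O:1][N:8]=[C:7](C(F)(F)F)[S:9]1`.

As drawn, from left to right, this step is a 1,3-dipolar cycloaddition of a nitrile oxide to a thiocarbonyl group.

Partner A is `[O-:1][N+:8]#[C:7]C(F)(F)F`, which bears O1, C7 and N8, and partner B is `C[C:6](=[S:9])c1ccc(OC(F)(F)F)cc1`, which bears C6 and S9.

Now read the atoms. C7 bears the trifluoromethyl group and is triply bonded to N8, and N8 carries O1. C6 bears a methyl group and a benzene ring with a trifluoromethoxy group, and it is double-bonded to S9. Two bonds form, C7-S9 and O1-C6, and a five-membered ring closes, while S9-C6 drops to a single bond and C7-N8 to a double bond.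

What do the two new contacts measure at the saddle point? The optimised structure has 2.34 Å for C7-S9 and 2.76 Å for O1-C6 at the transition state. For scale, the path closes on C7-S9 measuring 1.76 Å at the product end of the path and O1-C6 measuring 1.44 Å.

To compare the two bonds directly, we need a definition: charges are IAO charges and bond orders are Wiberg bond orders in the IAO basis, at B3LYP-D3(BJ)/def2-SVP. Which one has come further? The bond order of C7-S9 at the transition state, 0.32, is larger than that of O1-C6, 0.11. C7-S9 has made 30% of its change in bond order at the transition state, and O1-C6 has made 12% of its change in bond order. Along the path O1-C6 lags behind C7-S9.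

Does the path pass through an intermediate stage, and where does the saddle point lie? Along the path the bonds change in one stage, and this is an early transition state.

Energies come next, and energies are given in electronic energy at ωB97X-D/def2-TZVP//B3LYP-D3(BJ)/def2-SVP in the gas phase and a barrier is counted from the complex of the two partners, unless something else is named. What does it cost to bend each partner into shape? The electronic distortion energy of partner B at B3LYP-D3(BJ)/def2-SVP in the gas phase, 0.8 kcal/mol, is smaller than that of partner A, 12.2 kcal/mol. Set against that cost is an electronic interaction energy of -14.0 kcal/mol between the two distorted partners at the transition state at B3LYP-D3(BJ)/def2-SVP in the gas phase.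

How high is the top of the path? This step has a barrier that comes to 11.4 kcal/mol above the complex of the two partners, in electronic energy at ωB97X-D/def2-TZVP//B3LYP-D3(BJ)/def2-SVP in the gas phase.

And where does the step end? The calculation places the product at a -38.2 kcal/mol reaction energy between the minima at the two ends of the path, in electronic energy at ωB97X-D/def2-TZVP//B3LYP-D3(BJ)/def2-SVP in the gas phase.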